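`C[S:3][O:5][C:8](C)(C)[C:2]#[C:1]c1cccnc1`

Two methyl groups and the alkyne carbon C2 sit on C8, a methyl group sits on S3, and a pyridine ring sits on C1 in the step `C[S:3][O:5][C:8](C)(C)[C:2]#[C:1]c1cccnc1>>C[S@:3](=[O:5])[C:1](c1cccnc1)=[C:2]=[C:8](C)C`. As drawn, from left to right, this step is a [2,3]-sigmatropic rearrangement of a propargylic sulfenate to an allenyl sulfoxide.

What is the molecule on the left? A chain of five atoms runs S3, O5, C8, C2, C1. Single bonds join S3 to O5, O5 to C8 and C8 to C2, and a triple bond joins C2 to C1. The pyridine ring is attached through the carbon meta to its nitrogen.

What is the molecule on the right? S3 is a sulfoxide sulfur, bonded to its methyl group, to O5 and to C1, and it is drawn with a defined configuration. C1, C2 and C8 make up an allene: C2 is its central carbon and bears no group, C8 is the end with the two methyl groups, and C1 is the end with sulfur and the pyridine ring.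

Which bonds are new and which are gone? C1-S3 forms between the two ends of the chain, and C8-O5 breaks.

Which bonds change their drawn order? O5-S3 rises to a double bond, and C2-C8 rises to a double bond. C1-C2 is triple on the left and double on the right.

The comparison is of electronic energies in the gas phase; one set of geometries, optimised at B3LYP-D3(BJ)/def2-SVP, serves both levels; reaction energies are differences between the reactant and the product, each at its lowest located minimum. From M06-2X/def2-TZVP to ωB97M-V/def2-TZVP this step's reaction energy goes from 2.2 kcal/mol to -0.3 kcal/mol: the reaction energy shifts by -2.5 kcal/mol; the two levels give the reaction energy opposite signs. For this class (138 counted steps), the median shift is -2.6 kcal/mol and eight of ten fall between -3.4 kcal/mol and -1.9 kcal/mol; among those counted, this step lies inside that span. Given a further step of the class, take 2.6 kcal/mol off the value at M06-2X/def2-TZVP, and the result estimates that step's reaction energy at ωB97M-V/def2-TZVP, usually to within 0.8 kcal/mol, as far as that span reaches from the median; what the margin covers is the shift's spread among the counted steps, not the error of either level. This step by the rule: 2.2 kcal/mol less 2.6 kcal/mol comes to -0.4 kcal/mol, against -0.3 kcal/mol at ωB97M-V/def2-TZVP, a gap of 0.1 kcal/mol, inside the margin; the rule aside, 2.5 kcal/mol separates the value at M06-2X/def2-TZVP from the value at ωB97M-V/def2-TZVP.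

How often such an estimate holds was counted on some computed cases of the class; for further cases it may hold less often.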